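Two bonds have to be made in `C[CH:5]=[N+:3]=[N-:8].C[C:2]1=[CH:9]C(=O)OC1=O>>C[C@@H:5]1[N:3]=[N:8][C@H:9]2C(=O)OC(=O)[C@@:2]12C`: C5-C2 forms between the diazo carbon and one alkene carbon, and N8-C9 forms between the terminal nitrogen and the other alkene carbon. One molecule is diazoethane, in which C5 carries a methyl group and one hydrogen and is joined to N3, the central nitrogen, with a formal positive charge on N3 and a formal negative charge on N8. The other is citraconic anhydride, a five-membered ring of C2, C9, two carbonyl carbons and the oxygen between them. Of its two alkene carbons, C2 carries a methyl group and C9 a hydrogen, and each is bonded to one of the carbonyl carbons. In the same step, C5-N3 drops to a single bond and C2-C9 drops to a single bond. The product holds a new five-membered ring of C5, N3, N8, C9 and C2, with a double bond between N3 and N8 and no formal charges on the nitrogens. C2 is now bonded to four carbons, and C5 and C9 each to one nitrogen, two carbons and one hydrogen. The numbers of 39 reactions of our own computing, each, as drawn, a 1,3-dipolar cycloaddition of a diazo compound to an alkene, stand together on a card (a summary in numbers, counted over reactions of one class) of this reaction's class; they all pair a diazo compound with an (E)-1,2-disubstituted alkene, a (Z)-1,2-disubstituted or trisubstituted alkene, a cyclopropene, or a doubly activated cyclic alkene; they have 9 to 12 non-hydrogen atoms in all. The level is ωB97M-V/def2-TZVP//B3LYP-D3(BJ)/def2-SVP in the gas phase, the energies are electronic, and a barrier counts from the separated molecules. The barriers on the card centre on a median of 10.6 kcal/mol and, for eight of ten, stay between 6.7 kcal/mol and 15.2 kcal/mol. Tried on its own members, each left out in turn, the median of the others misses the calculated barrier by 2.9 kcal/mol on the mean; 38% of these estimates lie within two kcal/mol. The estimate for this reaction is 10.9 kcal/mol: the median of the members beside it. This reaction's barrier from the calculation itself is 8.5 kcal/mol. This barrier lies inside the span in which eight of ten of the card's barriers lie. At 2.4 kcal/mol too high, the estimate's miss is about as large as the card's mean error of 2.9 kcal/mol. At the saddle point, eight of ten of the card's reactions show C5-C2 at 2.13 Å to 2.32 Å; estimate 2.23 Å, calculation 2.19 Å; eight of ten of the card's reactions show N8-C9 at 2.16 Å to 2.43 Å; estimate 2.30 Å, calculation 2.27 Å.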